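Student: Which bonds change when these two molecules react?

Tutor: Let us start at the reactant end, with the structures as drawn, and read them slowly: `COC(=O)[CH:2]=[N+:6]=[N-:4].O=C(C(F)(F)F)[C:8]1=[CH:9]CCC1>>COC(=O)[C@@H:2]1[N:6]=[N:4][C@@:8]2(C(=O)C(F)(F)F)CCC[C@@H:9]12`.

The step drawn here, read from left to right, is a 1,3-dipolar cycloaddition of a diazo compound to an alkene.

Take the left-hand molecule. C2 carries one hydrogen and an ester group, and it is doubly bonded to N6. N6 bears a formal positive charge and is doubly bonded to the terminal nitrogen, N4, which bears a formal negative charge. So C2, N6 and N4 make a chain of three atoms, with C2 and N4 as its two ends.

Now the right-hand molecule. It holds a five-membered carbon ring with one double bond, C9-C8. C8 carries a carbonyl group, and the other side of that carbonyl group holds a trifluoromethyl group. C9 carries one hydrogen, and the remaining three ring atoms are methylene groups.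

Compare these with the right side of the arrow. Two bonds form: C2-C9 and N4-C8. They join the two ends of the chain to the two carbons of the alkene, and a new ring closes through C2, N6, N4, C8 and C9. This ring shares C8 and C9 with the carbon ring. C2-N6 drops to a single bond, and so does C9-C8. N6-N4 is drawn double on both sides of the arrow, and the formal charges are gone from the drawing of the product.

The drawing names the bonds, and the calculation can follow the path between the two sides. What follows is electronic energy at B3LYP-D3(BJ)/def2-SVP in the gas phase, with each barrier counted from the complex of the two partners, wherever nothing else is named. Bond orders are Wiberg bond orders in the IAO basis.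

Where does the transition state lie? The transition state lies at 35% of the stretch of the path in which the bonds change.

How far have the bond changes come there? Judged by how far the bond changes have come at the transition state, 34% on average (under 40% early, over 60% late), the transition state is early; the per cent of the stretch says where it lies on the way, which is another measure.

The calculation gives a barrier that comes to 17.2 kcal/mol in electronic energy above the complex of the two partners at B3LYP-D3(BJ)/def2-SVP in the gas phase. Beside it stands a barrier that comes to 19.1 kcal/mol in electronic energy above the complex of the two partners at ωB97M-V/def2-TZVP//B3LYP-D3(BJ)/def2-SVP in the gas phase.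

Now put your eye on C2-C9 and N4-C8. 52% of the way along the stretch of the path in which the bonds change, the electronic energy at B3LYP-D3(BJ)/def2-SVP in the gas phase lies 11.4 kcal/mol above the complex of the two partners; C2-C9 measures 1.82 Å (bond order 0.74), N4-C8 measures 2.31 Å (0.37).

Do C2-C9 and N4-C8 change together or one after the other? Along the path C2-C9 changes before N4-C8. C2-C9 reaches half of its change at 38% of the stretch of the path in which the bonds change, and N4-C8 reaches half of its change at 64% of that stretch. The path runs in one stage.

Now stay with N4 and C8. 96% of the way along the stretch of the path in which the bonds change, the electronic energy at B3LYP-D3(BJ)/def2-SVP in the gas phase lies 9.2 kcal/mol below the complex of the two partners; C2-C9 measures 1.56 Å (bond order 0.95), N4-C8 measures 1.67 Å (0.81).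

The point at 96% of that stretch is not the path's end: its energy stands 3.6 kcal/mol above the minimum at the product end of the path. The step has a reaction energy that comes to -12.8 kcal/mol in electronic energy between the minima at the two ends of the path at B3LYP-D3(BJ)/def2-SVP in the gas phase. B3LYP-D3(BJ)/def2-SVP puts this step's reaction energy too high: on the same geometries ωB97M-V/def2-TZVP gives -21.8 kcal/mol.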